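To the forecaster, the first thought on seeing the structures was of a ring of four atoms in which two hydrogens leave one carbon-oxygen edge as a pair. The forecaster pictured bent partial bonds over that short edge, with a hydride-like hydrogen and a proton-like hydrogen that would have to meet where neither new bond was complete. The forecaster reasoned that such an arrangement should cost a great deal of energy. The forecaster argued that the neighbouring carbon-carbon double bond and the amino group beyond it would delocalise the developing carbonyl group, so that the barrier should be softened somewhat. The forecaster judged the step to be endothermic, and it reasoned that the transition state should therefore look like the products. The forecaster expected a hydrogen-hydrogen distance close to its final value at that point. The forecaster also expected the oxygen-hydrogen bond to be considerably stretched there.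

The structures themselves can be read plainly. The reactant is `C/C(N)=C(\C)[CH:8](C)[OH:1]`, a secondary alcohol. C8 carries the hydroxyl group, a methyl group, the hydrogen H8 and the substituted alkene carbon. The other alkene carbon carries the amino group and a methyl group. The products are `C/C(N)=C(\C)[C:8](C)=[O:1]` and `[H][H]`. Between the reactant and the products, C8-H8 breaks and O1-H1 breaks. H1-H8 forms as the new bond of the hydrogen molecule. C8-O1 rises to a double bond. The four reacting atoms, C8, O1, H1 and H8, make up the ring of four at the saddle point.

The geometry of that ring comes next. The saddle point shows lengths of 1.30 Å for H1-H8 and 2.08 Å for C8-H8 and 1.09 Å for O1-H1 at the transition state. For what follows on the electronic side, bond orders are Wiberg bond orders in the IAO basis and charges are IAO charges, at B3LYP-D3(BJ)/def2-SVP on the data set's geometries. On how much of its change each breaking bond has made: C8-H8 has made 79% of its change in bond order at the transition state, and O1-H1 has made 40% of its change in bond order. For the new bond, H1-H8 has made 28% of its change in bond order. On the two breaking bonds: the bond order of C8-H8 at the transition state, 0.19, is smaller than that of O1-H1, 0.52. Over the whole set, the three forming and breaking bonds have made 49% of their change in bond order on average at the transition state. The carbonyl bond appears as C8-O1 with a bond order of 1.07. The charges on the two hydrogens are the next thing to ask about. The calculation gives H8 with a charge of -0.48 e and H1 with a charge of 0.28 e. The heavy atoms of the ring appear as C8 with a charge of 0.35 e and O1 with a charge of -0.56 e.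

With the ring described, the question turns to how high the saddle point lies. On the convention: what follows is electronic energy at B3LYP-D3/TZVP in the gas phase wherever nothing else is named, with each barrier counted from the reactant as the data set optimised it on its own. The saddle point and the energies, at B3LYP-D3/TZVP, come from the RGD1 data set, which assigned the saddle point to this reaction with a trained classifier and reports no path followed from it at a DFT level; ours, on the data set's geometries, are the bond orders and charges, at B3LYP-D3(BJ)/def2-SVP. For the forward direction the calculation gives a 72.5 kcal/mol barrier in electronic energy at B3LYP-D3/TZVP in the gas phase (above the reactant as the data set optimised it on its own). The balance of the two sides appears as a reaction energy in electronic energy at B3LYP-D3/TZVP in the gas phase (between the molecules of the two sides, each as the data set optimised it on its own) that comes to 5.7 kcal/mol. For the back reaction, the addition of the hydrogen molecule to the carbonyl group, the calculation gives a reverse barrier of 66.8 kcal/mol in electronic energy at B3LYP-D3/TZVP in the gas phase (above the separate products, each as the data set optimised it on its own).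

The verdicts can now be set down item by item. On the barrier: the blind forecast of 78.0 kcal/mol for the barrier in electronic energy at B3LYP-D3/TZVP in the gas phase (above the reactant as the data set optimised it on its own) was 5.5 kcal/mol too high. On the position of the transition state: the blind forecast that the transition state would be late does not hold: the saddle point is central. On the new bond between the two hydrogens: the blind forecast of 1.02 Å for H1-H8 at the transition state was 0.28 Å too short. On the hydroxyl bond: the forecast of 1.35 Å for O1-H1 was 0.26 Å too long.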